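Groups first, straight off the drawing of `COC(=O)[C:2]#[N+:8][N-:1]C.C1C[C:4](=[O:3])C1>>COC(=O)[C:2]1=[N:8][N:1](C)[C:4]2(CCC2)[O:3]1`: C2 carries a methyl ester group, N1 carries a methyl group, and C4 is the carbonyl carbon of cyclobutanone, with a ring methylene on each side.

The step drawn here, read from left to right, is a 1,3-dipolar cycloaddition of a nitrile imine to a carbonyl group.

On the left, one molecule is an open chain running from the ester group through C2 and N8 to N1. Its C2-N8 link is drawn as a triple bond, with a formal plus charge on N8 and a formal minus charge on N1. The other molecule is the four-membered cyclic ketone, with O3 doubly bonded to C4. On the right stands one molecule with no formal charges, and it has two new bonds, C2-O3 and N1-C4. No bond between labelled atoms is gone. C2-N8 stands as a double bond on the right, and O3-C4 drops to a single bond. The product holds a five-membered ring made of C2, N8, N1, C4 and O3. C4 belongs to that ring and to the four-membered carbon ring, with O3, N1 and the two ring methylenes as its neighbours.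

By reaction energy is meant the difference between the separate, relaxed molecules of the two sides; all energies are electronic energies in the gas phase; both levels are run on one set of geometries, from B3LYP-D3(BJ)/def2-SVP. This step's reaction energy is -41.4 kcal/mol at B3LYP/def2-SVP and -48.4 kcal/mol at B3LYP-D3(BJ)/def2-SVP; that is a shift of -7.0 kcal/mol. In this class, with 67 steps counted, the same change of level shifts the reaction energy by -6.0 kcal/mol in the median, by -8.0 kcal/mol to -4.3 kcal/mol in eight of ten; this step, one of those counted, lies inside that span. For a further step of this class, its reaction energy at B3LYP/def2-SVP less 6.0 kcal/mol stands for the one at B3LYP-D3(BJ)/def2-SVP, with a margin of 2.0 kcal/mol, as far as that span reaches from the median; the margin tells how well the one level can stand in for the other in this class, not how accurate either is. On this step: -41.4 kcal/mol less 6.0 kcal/mol gives -47.4 kcal/mol; the value computed at B3LYP-D3(BJ)/def2-SVP is -48.4 kcal/mol, 1.0 kcal/mol away, inside the margin.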